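What the forecaster could see was the pair of drawn structures, the list of bonds that change, and the method to be used; what it could not see was any energy, any distance or any bond order. The reactant is `[H]/N=C\N(N)CC`, written with labels as `[H]/N=C\[N:2](N)[CH2:3][CH3:9]`. An ethyl group hangs on the nitrogen N2, which also carries an amino group and a formimidoyl group. The products are `[H]/[C-:3]=[N+:2](N)/C=N\[H]` and methane, `[CH4:9]`. Reading the two sides against each other, C3-C9 breaks, C3-H3 breaks, and C9-H3 forms, so that the methyl carbon leaves with a hydrogen taken from the very carbon to which it was attached. The three reacting atoms C3, C9 and H3 make a ring of three at the transition state. What stays is drawn with a negative formal charge on C3 and a positive one on N2.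

The forecaster reasoned that handing a hydrogen between two saturated carbons in a nearly triangular arrangement would be intrinsically costly. It reasoned that overlap would be poor in that geometry. The forecaster thought that donation from N2 into the developing divalent carbon would soften the cost, and that the groups on N2 would spread the positive charge. The forecaster judged that the step would still run strongly against the energy, and it reasoned that the barrier should reflect both that cost and the poor geometry. From the same premise the forecaster inferred that the transition state should look like the products. It expected C3-C9 to be stretched well beyond a single bond, and it expected C3-H3 to be lengthened considerably.

The geometry comes before the energy. In the reactant minimum the calculation gives C3-C9 at 1.53 Å at the reactant end of the path and C3-H3 at 1.10 Å. At the saddle point, characterised by a single imaginary frequency of 1249i cm-1, the carbon-carbon distance appears as C3-C9 at 2.27 Å at the transition state. On this distance, the forecast of 2.15 Å for C3-C9 came out 0.12 Å too short, which counts as a hit. The bond from C3 to the migrating hydrogen is the next to ask about, and the calculation gives C3-H3 at 1.21 Å. On this distance, the forecast of 1.45 Å for C3-H3 came out 0.24 Å too long. The new contact can be set beside it: C9-H3 at the transition state, 1.43 Å, is longer than C3-H3, 1.21 Å. As for the motion along the imaginary mode, C9-H3 makes up 80% of the stretching of the three forming and breaking bonds in the imaginary mode, while C3-C9 makes up 1% of the stretching of the three forming and breaking bonds in the imaginary mode.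

The height of the saddle point needs a convention: unless something else is named, an energy here is an electronic energy at M06-2X/def2-TZVP on geometries from B3LYP-D3(BJ)/def2-SVP in the gas phase, and a barrier is counted from the minimum at the reactant end of the path. The calculation gives an 83.7 kcal/mol barrier in electronic energy above the minimum at the reactant end of the path at M06-2X/def2-TZVP//B3LYP-D3(BJ)/def2-SVP in the gas phase. On the barrier, the blind forecast of 88.0 kcal/mol for the barrier in electronic energy above the minimum at the reactant end of the path at M06-2X/def2-TZVP//B3LYP-D3(BJ)/def2-SVP in the gas phase came out 4.3 kcal/mol too high. The calculation further gives a reaction energy in electronic energy between the minima at the two ends of the path at M06-2X/def2-TZVP//B3LYP-D3(BJ)/def2-SVP in the gas phase that comes to 56.2 kcal/mol.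

There remains the question of where on the way from reactant to products the saddle point lies. Distances alone are an awkward measure of this, and the bond orders offer another; by bond order is meant the Wiberg bond order in the IAO basis, by charge the IAO charge, at B3LYP-D3(BJ)/def2-SVP. The calculation gives a bond order of 0.54 for C3-C9 at the transition state and a bond order of 0.62 for C3-H3, with a bond order of 0.32 for C9-H3. The link from C3 to nitrogen shows a bond order of 1.29 for C3-N2. Expressed as progress, C3-C9 has covered 47% of the way to its product bond order, and C3-H3 has covered 34% of the way to its product bond order. For the new bond, C9-H3 has covered 33% of the way to its product bond order. As a single figure, on average the three forming and breaking bonds stand at 38% of their change in bond order. The calculation also gives a synchronicity of 0.88 at the transition state, and the path runs in one stage. On the position of the transition state, the blind forecast that the transition state would be late does not hold: the saddle point is early.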